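The azide `N#CC[N:1]=[N+:9]=[N-:2]` carries a cyanomethyl group on N1, and N2 at its other end bears no substituent, with N9 standing between them. The alkyne `CCOC[C:4]#[CH:8]` carries an ethoxymethyl arm on C4, and its other end, C8, bears a hydrogen. So each partner brings one substituted and one bare reacting atom.

What can these partners make? Two bonds form in either case, and the paths differ in the pairing. On the path named substituted carbon at substituted nitrogen, N1-C4 and N2-C8 form: `N#CC[N:1]=[N+:9]=[N-:2].CCOC[C:4]#[CH:8]>>CCOC[c:4]1[n:1](CC#N)[n:9][n:2][cH:8]1`. On the path named substituted carbon at terminal nitrogen, N1-C8 and N2-C4 form: `N#CC[N:1]=[N+:9]=[N-:2].CCOC[C:4]#[CH:8]>>CCOC[c:4]1[n:2][n:9][n:1](CC#N)[cH:8]1`. Each product has a five-membered ring. In `CCOC[c:4]1[cH:8][n:2][n:9][n:1]1CC#N` the cyanomethyl group and the ethoxymethyl arm stand on neighbouring ring atoms, C4 and N1. In `CCOC[c:4]1[cH:8][n:1](CC#N)[n:9][n:2]1` C8 stands between C4 and N1.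

What would one expect from these structures? The forecaster reasoned that the cyano group would draw electron density from the azide, and, mistakenly, that N2 would then be the more nucleophilic end and N1 the electron-poor one; in an azide the substituted nitrogen, here N1, is the nucleophilic end and the terminal nitrogen the electrophilic one. The forecaster reasoned that the ether oxygen would make C4 a little more electron poor than C8. From this and its mistaken view of the azide, it reasoned that N2 on C4 with N1 on C8 would be the better-matched pairing. The forecaster thought that the cyanomethyl group and the ether arm would have to lean past one another where C4 would bond to N1. It judged that this effect would point the same way and would be the larger term. The forecaster expected that the substituted carbon at terminal nitrogen path would have the lower barrier, and it guessed a figure for the gap.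

Now the barriers. Unless something else is named, barriers are counted from the separated molecules and given in electronic energy, in the gas phase, at ωB97M-V/def2-TZVP//B3LYP-D3(BJ)/def2-SVP. The blind forecast that the substituted carbon at terminal nitrogen path would have the lower barrier does not hold: the barrier in electronic energy above the separated molecules at ωB97M-V/def2-TZVP//B3LYP-D3(BJ)/def2-SVP in the gas phase on the substituted carbon at terminal nitrogen path, 18.8 kcal/mol, is higher than that on the substituted carbon at substituted nitrogen path, 16.3 kcal/mol. On the size of the gap, the blind forecast of 1.5 kcal/mol for the gap by which the substituted carbon at terminal nitrogen path would lie below the other, both barriers taken in electronic energy above the separated molecules at ωB97M-V/def2-TZVP//B3LYP-D3(BJ)/def2-SVP in the gas phase, came out 4.0 kcal/mol too large.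

Where does that leave the two paths? The substituted carbon at substituted nitrogen path is favoured over the substituted carbon at terminal nitrogen path, of the paths computed, and the barrier in electronic energy above the separated molecules at ωB97M-V/def2-TZVP//B3LYP-D3(BJ)/def2-SVP in the gas phase of the substituted carbon at substituted nitrogen path lies 2.5 kcal/mol below that of the substituted carbon at terminal nitrogen path.

What about the two products? The reaction energy in electronic energy between the separate, relaxed molecules of the two sides at ωB97M-V/def2-TZVP//B3LYP-D3(BJ)/def2-SVP in the gas phase on the substituted carbon at terminal nitrogen path, -74.8 kcal/mol, is higher than that on the substituted carbon at substituted nitrogen path, -78.0 kcal/mol.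

What do the two transition states look like? Bond orders are Wiberg bond orders in the IAO basis and charges are IAO charges, at B3LYP-D3(BJ)/def2-SVP. The transition state is early in both paths. On the new bonds, N2-C8 and N1-C4 are about equally far along at the transition state of the substituted carbon at substituted nitrogen path, and N2-C4 and N1-C8 are about equally far along at the transition state of the substituted carbon at terminal nitrogen path. The two paths are about the same in the mean share of their change in bond order that the two forming bonds have made, the charge on N1, the charge on N2 and the synchronicity, all at the transition state.

What do the alkyne carbons carry at these saddle points? The calculation finds C4 with a charge of -0.03 e at the transition state of the substituted carbon at substituted nitrogen path and C8 with a charge of -0.22 e. The other path has C4 with a charge of -0.05 e at the transition state of the substituted carbon at terminal nitrogen path and C8 with a charge of -0.19 e.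

And with the energies taken at the level of the geometries? The barrier in electronic energy above the separated molecules at B3LYP-D3(BJ)/def2-SVP in the gas phase on the substituted carbon at terminal nitrogen path, 12.8 kcal/mol, is higher than that on the substituted carbon at substituted nitrogen path, 9.2 kcal/mol.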